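`CC(C)(N)[N:3]=[C:6]=O.C=[CH:7]C`

What sits on the reacting atoms? In every member the same alkene, `C=[CH:7]C`, meets an isocyanate. C7 is the middle carbon of the alkene: it bears a methyl group, the hydrogen H7 and the double bond to the methylene end. C6 is the isocyanate carbon, held between N3 and an oxygen atom. N3 carries the one group that varies.

Which bonds change? The labelled reaction of the 2-aminopropan-2-yl member, `CC(C)(N)[N:3]=[C:6]=O.C=[CH:7]C>>C=[C:7](C)[C:6](=O)[NH:3]C(C)(C)N`, stands for all five. C6-C7 forms and N3-H7 forms, while C7-H7 breaks. N3-C6, drawn double in the reactant, drops to a single bond in the product. The reacting atoms N3, C6, C7 and H7 form a ring of four atoms at the transition state. The product is one molecule, an amide in which the double bond of the alkene is kept next to the new carbonyl group.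

What differs from member to member? Only the carbon attached to N3 and what it bears. In `CC(C)(N)[N:3]=[C:6]=O` that carbon carries an amino group and two methyl groups, in `CC(N)[N:3]=[C:6]=O` an amino group, one methyl group and a hydrogen. In `O=[C:6]=[N:3]CO` it is a methylene group with one hydroxyl group, in `CC(O)(O)[N:3]=[C:6]=O` it has two hydroxyl groups and a methyl group. In `[H]/N=C(/C)[N:3]=[C:6]=O` it is doubly bonded to an imine nitrogen and bears a methyl group. As drawn, there are two members with nitrogen singly bonded to that carbon, two with oxygen, and one with an unsaturated carbon directly on N3.

What would one expect from the structures alone? The forecaster reasoned that the varied group acts through the electrophilicity of C6 and through the readiness of N3 to take up H7. It reasoned that withdrawal of electrons from N3 should bring the barrier down, and that donation and size near N3 should push it up. The forecaster thought that the 1-iminoethyl group is conjugated with the lone pair on N3 and pulls density out of the isocyanate, so it expected this member to have the lowest barrier. The 1,1-dihydroxyethyl group was expected to come next, with two oxygen atoms withdrawing and a hydroxyl group that could assist at the carbonyl oxygen. The hydroxymethyl group, with one oxygen, was expected in the middle. The forecaster argued that the amino groups withdraw less and could push density toward the isocyanate. Of these two it expected the 2-aminopropan-2-yl member to be highest, since the second methyl group should hamper N3 as it accepts H7 and should donate further.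

How are the energies counted? In what comes next, barriers are counted from the separate reactants, each as the data set optimised it on its own; unless something else is named they are given in electronic energy, in the gas phase, at B3LYP-D3/TZVP. The energies are the RGD1 data set's own, at B3LYP-D3/TZVP; the set assigned each saddle point to its reaction with a trained classifier and reports no path followed from any of them at a DFT level; bond orders and charges are ours, at B3LYP-D3(BJ)/def2-SVP on the data set's geometries.

How high are the barriers, and in which order? On the ranking of the five members, the blind forecast that the barriers would rise in the order the 1-iminoethyl member, the 1,1-dihydroxyethyl member, the hydroxymethyl member, the 1-aminoethyl member and the 2-aminopropan-2-yl member does not hold: in rising order of the barrier in electronic energy at B3LYP-D3/TZVP in the gas phase (above the separate reactants, each as the data set optimised it on its own): the hydroxymethyl member, 55.7 kcal/mol; the 1-iminoethyl member, 58.1 kcal/mol, and the 1,1-dihydroxyethyl member, 58.9 kcal/mol, about the same; the 1-aminoethyl member, 60.3 kcal/mol, and the 2-aminopropan-2-yl member, 60.5 kcal/mol, about the same. The spread across the members comes out as a range of 4.8 kcal/mol between the smallest and the largest value of the barrier in electronic energy at B3LYP-D3/TZVP in the gas phase (above the separate reactants, each as the data set optimised it on its own) in the series.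

What does the four-membered ring look like at the saddle point? The optimised structures have C6-C7 at 1.76 Å and N3-H7 at 1.50 Å and C7-H7 at 1.26 Å at the transition state of the 2-aminopropan-2-yl member, and C6-C7 at 1.75 Å and N3-H7 at 1.51 Å and C7-H7 at 1.26 Å at the transition state of the 1-aminoethyl member. For the unsaturated group the geometry shows C6-C7 at 1.72 Å and N3-H7 at 1.53 Å and C7-H7 at 1.25 Å at the transition state of the 1-iminoethyl member. The two oxygen-bearing groups give C6-C7 at 1.70 Å and N3-H7 at 1.56 Å and C7-H7 at 1.25 Å at the transition state of the hydroxymethyl member, and C6-C7 at 1.68 Å and N3-H7 at 1.60 Å and C7-H7 at 1.24 Å at the transition state of the 1,1-dihydroxyethyl member.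

How far has each bond come there? For this question, bond orders are Wiberg bond orders in the IAO basis and charges are IAO charges, at B3LYP-D3(BJ)/def2-SVP on the data set's geometries. On the position of the saddle point, the transition state is central in all five members. For the two new bonds of one amino-bearing group, C6-C7 is further along than N3-H7 at the transition state of the 2-aminopropan-2-yl member; for one oxygen-bearing group, C6-C7 is further along than N3-H7 at the transition state of the hydroxymethyl member.

Now the reaction energies. The amide formation comes out as follows, in rising order of the reaction energy in electronic energy at B3LYP-D3/TZVP in the gas phase (between the molecules of the two sides, each as the data set optimised it on its own): the hydroxymethyl member, -22.1 kcal/mol; the 1,1-dihydroxyethyl member, -19.9 kcal/mol; the 1-iminoethyl member, -18.2 kcal/mol, and the 1-aminoethyl member, -17.4 kcal/mol, about the same; the 2-aminopropan-2-yl member, -14.7 kcal/mol.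

Does the reaction energy go along with the barrier here?

Among the five members, in every pair that differs in both, the lower barrier in electronic energy at B3LYP-D3/TZVP in the gas phase goes with the lower reaction energy; in one further pair the barrier differs though the reaction energy does not.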